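The forecaster could see the two drawn structures, the list of bonds that change, and the method that was going to be used. It could see no energy, no distance and no bond order from the calculation.

The reactant is `C[C:7](=O)[CH:1](O)/[C:6](C)=[N:2]\C` and the product is `C[C:7](=O)[N:2](C)/[C:6](C)=[CH:1]/O`. In the reactant the acetyl carbon C7 is bonded to C1, the carbon that carries the hydroxyl group. C1 is bonded to C6, and C6 is doubly bonded to N2, which carries a methyl group. In the product C7 is bonded to N2. Between the two pictures C7-C1 breaks and N2-C7 forms. N2-C6 drops to a single bond, and C6-C1 rises to a double bond. The four reacting atoms C1, C6, N2 and C7 make up a four-membered ring at the transition state.

The forecaster reasoned that moving a carbon group over a three-atom unit through so small a ring should be geometrically awkward and costly. It thought that the lone pair on the nitrogen would reach for the carbonyl carbon, and that the carbonyl group would make that carbon a willing partner. It also expected the oxygen on C1 to ease the loss of the acetyl group. The forecaster concluded that these helps would keep the barrier below that of a plain alkyl shift. For the geometry, the forecaster pictured the acetyl carbon about equally distant from its old and its new partner. It expected the breaking bond to be a little shorter than the forming one, since it thought that an energy-releasing step should pull the transition state toward the reactant. The forecaster judged the transition state to be central.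

Now the geometry of the saddle point. The calculation gives C7-C1 at 2.13 Å and N2-C7 at 2.06 Å at the transition state. For what follows, by bond order is meant the Wiberg bond order in the IAO basis, by charge the IAO charge, at B3LYP-D3(BJ)/def2-SVP on the data set's geometries. The two bonds to the acetyl carbon show a C7-C1 bond order of 0.30 at the transition state and an N2-C7 bond order of 0.35. The backbone of the ring shows an N2-C6 bond order of 1.20 and a C6-C1 bond order of 1.27. On how far each bond to C7 has changed: C7-C1 has made 69% of its change in bond order, and N2-C7 has made 29% of its change in bond order. At the transition state, C7-C1 is further along than N2-C7. For the pair as a whole, the two forming and breaking bonds have made 49% of their change in bond order on average at the transition state. The charges the calculation gives are 0.40 e on C7, -0.40 e on N2 and 0.00 e on C1.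

The next question is how high this saddle point stands. A word on conventions: energies are given in electronic energy at B3LYP-D3/TZVP in the gas phase, unless something else is named, and a barrier is counted from the reactant as the data set optimised it on its own. The RGD1 data set reports no path followed from this saddle point at a DFT level; it assigned the saddle point to this reaction with a trained classifier; the energies, at B3LYP-D3/TZVP, are the set's own, and the bond orders and charges are ours, at B3LYP-D3(BJ)/def2-SVP on the set's geometries. The data set lists this step in the opposite direction: the side told here as the reactant is the one that it lists as the product, and the barrier told here is counted from the data set's own energies of the saddle point and of that side. The calculation gives a barrier in electronic energy at B3LYP-D3/TZVP in the gas phase (above the reactant as the data set optimised it on its own) that comes to 65.2 kcal/mol. For the step as a whole it gives a -7.2 kcal/mol reaction energy in electronic energy at B3LYP-D3/TZVP in the gas phase (between the molecules of the two sides, each as the data set optimised it on its own). For the way back it gives a reverse barrier in electronic energy at B3LYP-D3/TZVP in the gas phase (above the product as the data set optimised it on its own) that comes to 72.3 kcal/mol.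

That leaves the verdicts, item by item. On the height of the barrier: the blind forecast of 39.0 kcal/mol for the barrier in electronic energy at B3LYP-D3/TZVP in the gas phase (above the reactant as the data set optimised it on its own) was 26.2 kcal/mol too low. On the breaking bond: the blind forecast of 1.95 Å for C7-C1 at the transition state was 0.18 Å too short. On the forming bond: the forecast of 2.05 Å for N2-C7 was 0.01 Å too short, which counts as a hit. On the look of the transition state: the blind forecast that the transition state would be central holds: the saddle point is central.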